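In `FC(F)(F)/[CH:3]=[CH:7]/[CH:5]=[CH2:9].O=C[C:4](Br)=[CH2:2]>>O=C[C@:4]1(Br)[CH2:9][CH:5]=[CH:7][C@@H:3](C(F)(F)F)[CH2:2]1`, a trifluoromethyl group sits on C3, a terminal carbon of the diene `[CH2:9]=[CH:5]/[CH:7]=[CH:3]/C(F)(F)F`, and a bromine atom and an aldehyde group both sit on C4 of the second reactant, `[CH2:2]=[C:4](Br)C=O`. The step drawn here, read from left to right, is a Diels-Alder reaction. The diene is a chain of four carbons, C3, C7, C5 and C9, with double bonds between C3 and C7 and between C5 and C9, and a single bond between C7 and C5. Its terminal carbon C3 carries one hydrogen beside the trifluoromethyl group, and that group and the vinyl unit stand trans across the double bond as drawn. The other terminal carbon, C9, is an unsubstituted methylene carbon. The second reactant has one carbon-carbon double bond, between C4 and C2. C4 holds no hydrogen, and C2 is a methylene carbon. Two bonds form: C9-C4 forms between the methylene end of the diene and the carbon bearing bromine, and C3-C2 forms between the carbon bearing the trifluoromethyl group and the methylene end of the second reactant. C4-C2 drops to a single bond, C9-C5 drops to a single bond, C7-C3 drops to a single bond, and C5-C7 rises to a double bond. At the saddle point the reacting atoms form a ring of six atoms, and its shape is exo, with the diene s-cis. The product holds a new ring of six carbon atoms. In it C4 is a stereocentre bearing the bromine atom and the aldehyde group, C3 is a stereocentre bearing the trifluoromethyl group, and C2, a methylene carbon, links them. Electronic energies in the gas phase, barriers from the separated molecules; both levels on geometries from B3LYP-D3(BJ)/def2-SVP. The barrier of this step: 9.8 kcal/mol at B3LYP-D3(BJ)/def2-SVP; 17.4 kcal/mol at ωB97M-V/def2-TZVP; the move, +7.6 kcal/mol. Its class, 3,831 steps computed alike, has a median of +6.7 kcal/mol for that change, with eight of ten from +4.2 kcal/mol to +8.0 kcal/mol: this step lies inside that span. Add the class's median to a barrier at B3LYP-D3(BJ)/def2-SVP: in eight of ten or more of these steps the sum lay within 2.5 kcal/mol of the barrier at ωB97M-V/def2-TZVP; on a next step of the class allow for as much. On this step itself 9.8 kcal/mol with the median added gives 16.5 kcal/mol, 0.9 kcal/mol from the 17.4 kcal/mol at ωB97M-V/def2-TZVP: within that allowance.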